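Let us put the two reactions on the board side by side: `O=[C:4]=[C:6](Cl)Cl.CC(=O)OCC[C:3]#[CH:2]>>CC(=O)OCC[C:3]1=[CH:2][C:6](Cl)(Cl)[C:4]1=O` and `O=[C:4]=[C:6](Cl)Cl.CCCC[C:3]#[CH:2]>>CCCC[C:3]1=[CH:2][C:6](Cl)(Cl)[C:4]1=O`. We start with the ketene, `O=[C:4]=[C:6](Cl)Cl`. Two chlorines sit on C6, and C4 carries the oxygen. In each terminal alkyne, C2 bears a hydrogen and C3 bears a chain, and both chains start with a methylene on C3. The one change hangs from that methylene: an acetoxymethyl group in `CC(=O)OCC[C:3]#[CH:2]`, which gives us the acetoxymethyl member, and a propyl group in `CCCC[C:3]#[CH:2]`, which gives us the propyl member. The changed group stands on no atom that gains a bond, but on an atom next to one. The new bonds are C6-C2 and C4-C3. The drawn product holds a four-membered ring.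

What can we ask at this point? Does a change at that distance reach the barrier at all? And does it touch one new bond, both, or neither?

Let us fix our terms: what follows is electronic energy at ωB97M-V/def2-TZVP on geometries from B3LYP-D3(BJ)/def2-SVP in the gas phase, with each barrier counted from the separated molecules, wherever nothing else is named. On that footing, from the acetoxymethyl member to the propyl member the barrier in electronic energy above the separated molecules at ωB97M-V/def2-TZVP//B3LYP-D3(BJ)/def2-SVP in the gas phase goes up by 2.4 kcal/mol, from 16.7 kcal/mol to 19.1 kcal/mol.

Now we look inside the two transition states. The changed group stands on the C3 side of the alkyne. The bond we ask about next is therefore C4-C3, with C6-C2 beside it. How long is each of them? C4-C3 at the transition state of the acetoxymethyl member, 1.72 Å, is shorter than C6-C2, 2.74 Å. Turning to the other chain, C4-C3 at the transition state of the propyl member, 1.70 Å, is shorter than C6-C2, 2.73 Å.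

Lengths are one measure, and bond orders are another. The bond orders are of Wiberg's kind, in the IAO basis, at B3LYP-D3(BJ)/def2-SVP. How far has each new bond come in each member? C4-C3 is further along than C6-C2 at the transition state of the acetoxymethyl member, and C4-C3 is further along than C6-C2 at the transition state of the propyl member. Setting the two members against each other, the two members are about the same in the C6-C2 distance, the C4-C3 distance, the share of its change in bond order that C6-C2 has made and the share of its change in bond order that C4-C3 has made, all at the transition state.

Where do these saddle points stand on the path? The transition state is early in both members.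

And where does the step end? The reaction energy in electronic energy between the separate, relaxed molecules of the two sides at ωB97M-V/def2-TZVP//B3LYP-D3(BJ)/def2-SVP in the gas phase for the acetoxymethyl member, -56.7 kcal/mol, and that for the propyl member, -55.8 kcal/mol, are about the same.

We close with the barriers once more: the barrier in electronic energy above the separated molecules at B3LYP-D3(BJ)/def2-SVP in the gas phase for the propyl member, 12.6 kcal/mol, is higher than that for the acetoxymethyl member, 8.4 kcal/mol.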